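I start with the frontier orbitals, and for that I need names: partner A is `[CH2:1]=[CH:3]/[CH:2]=[CH:7]\C`, which bears C1, C2, C3 and C7, and partner B is `C/[CH:6]=[CH:9]/[N+](=O)[O-]`, which bears C6 and C9. The calculation places the HOMO of partner A at -6.3 eV at B3LYP-D3(BJ)/def2-SVP and the LUMO of partner B at -2.4 eV at B3LYP-D3(BJ)/def2-SVP. For the opposite pairing I note the HOMO of partner B at -8.0 eV at B3LYP-D3(BJ)/def2-SVP and the LUMO of partner A at -0.8 eV at B3LYP-D3(BJ)/def2-SVP. Which pairing lies closer in energy? I read that the gap from the HOMO of partner B to the LUMO of partner A at B3LYP-D3(BJ)/def2-SVP, 7.2 eV, is larger than the gap from the HOMO of partner A to the LUMO of partner B at B3LYP-D3(BJ)/def2-SVP, 3.9 eV. Which way does charge flow at the saddle point? Here the bond orders are of Wiberg's kind, in the IAO basis and the charges are IAO charges, at B3LYP-D3(BJ)/def2-SVP. By that count partner A has given up 0.15 e of charge at the transition state.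

Now the bonds, read from the drawn structures. C1 is the methylene end of partner A. C7 is its other end and carries a methyl group. C6 of partner B carries a methyl group, and C9 carries the nitro group. C1-C6 forms. C7-C9 forms. C3-C2 rises to a double bond. C1-C3 drops to a single bond. C2-C7 drops to a single bond, and so does C6-C9. The product is a cyclohexene. The reacting atoms form a ring of six atoms at the transition state, and its shape is endo.

How many stages does the path have? In the calculation the path has a single stage. How long are the two new bonds at the saddle point? In the optimised structure C1-C6 at the transition state, 2.14 Å, is shorter than C7-C9, 2.40 Å. What do the bond orders say? I find that the bond order of C1-C6 at the transition state, 0.42, is larger than that of C7-C9, 0.26. Where does this point lie between the two sides? I note that the two forming bonds have made 34% of their change in bond order on average at the transition state, and the saddle point is early.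

Now the energies, and a convention comes with them: unless something else is named, an energy here is an electronic energy at ωB97M-V/def2-TZVP on geometries from B3LYP-D3(BJ)/def2-SVP in the gas phase, and a barrier is counted from the separated molecules. What does it cost to bend each partner into shape? The breakdown is this: the 24.5 kcal/mol of electronic energy to distort partner A, the 12.8 kcal/mol of electronic energy to distort partner B and the electronic interaction energy of -21.6 kcal/mol between them add up to the barrier of 15.7 kcal/mol in electronic energy above the separated molecules at B3LYP-D3(BJ)/def2-SVP in the gas phase. How high is the climb at the reference method? The computed value is a 22.9 kcal/mol barrier in electronic energy above the separated molecules at ωB97M-V/def2-TZVP//B3LYP-D3(BJ)/def2-SVP in the gas phase. Where does the step end? It ends with a -49.6 kcal/mol reaction energy in electronic energy between the separate, relaxed molecules of the two sides at ωB97M-V/def2-TZVP//B3LYP-D3(BJ)/def2-SVP in the gas phase.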